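`N#Cc1cccc(-c2ccc([C:9]3=[CH:5][C:4](=[O:7])[C:3](=[O:6])[O:8]3)cc2)c1`

Which groups sit on the reacting atoms? C3 carries the carbonyl oxygen O6 and stands between the ring oxygen O8 and C4. C4 carries a second carbonyl oxygen, O7, and its other neighbour is C5, which bears one hydrogen. C9, joined to O8 and doubly bonded to C5, carries a benzene ring; the para carbon of that ring holds a second benzene ring, with a cyano group meta to the link between the two.

What does the reaction look like as drawn? It is `N#Cc1cccc(-c2ccc([C:9]3=[CH:5][C:4](=[O:7])[C:3](=[O:6])[O:8]3)cc2)c1>>N#Cc1cccc(-c2ccc([C:9]([CH:5]=[C:4]=[O:7])=[O:8])cc2)c1.[C-:3]#[O+:6]`.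

As drawn, from left to right, this step is a loss of carbon monoxide from a furan-2,3-dione to an alpha-oxoketene.

What is the reactant as a whole? It is `N#Cc1cccc(-c2ccc(C3=CC(=O)C(=O)O3)cc2)c1`. Its oxygen-containing ring has five members, four carbons and one oxygen.

What stands on the product side? Two molecules stand there, `N#Cc1cccc(-c2ccc([C:9](=[O:8])[CH:5]=[C:4]=[O:7])cc2)c1` and `[C-:3]#[O+:6]`. The open chain of the alpha-oxoketene runs from the aryl-bearing carbonyl carbon C9 through C5 to C4, which ends in O7. Carbon monoxide consists of C3 and O6, drawn with a triple bond, a formal negative charge on carbon and a formal positive charge on oxygen.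

Which bonds are gone, and which are new? O8-C3 breaks and C3-C4 breaks, two bonds that both end at C3, and the ring opens. No pair of atoms that was apart in the reactant is bonded in the products.

Which drawn bonds change their order? O8-C9 rises to a double bond. C4-C5 rises to a double bond, and C5-C9 drops to a single bond.

The two levels differ in how the energy is computed, not in the structures: the geometries are those of B3LYP-D3(BJ)/def2-SVP; all energies are electronic energies in the gas phase; by reaction energy is meant the difference between the separate, relaxed molecules of the two sides.

This step's reaction energy is 22.2 kcal/mol at B3LYP-D3(BJ)/def2-SVP and 15.7 kcal/mol at B3LYP-D3(BJ)/def2-TZVP; that is a shift of -6.5 kcal/mol.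

Within the class, over 350 counted steps, the same change of level shifts the reaction energy by -6.6 kcal/mol in the median, by -7.7 kcal/mol to -6.1 kcal/mol in eight of ten; this step, one of those counted, lies inside that span.

As to a further step of the class, the reaction energy at B3LYP-D3(BJ)/def2-TZVP is estimated as the one at B3LYP-D3(BJ)/def2-SVP less 6.6 kcal/mol, with a margin of 1.1 kcal/mol, that span's farthest reach from its median; it is the shift's spread that the margin measures: how near either level comes to the true value is another matter.

Applied to this step, the rule turns 22.2 kcal/mol into 15.6 kcal/mol (less 6.6 kcal/mol); at B3LYP-D3(BJ)/def2-TZVP the calculation gives 15.7 kcal/mol; the difference, 0.1 kcal/mol, is inside the margin.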